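Read as drawn, `COc1cccc([C:2]2=[CH:3][CH:1]=[CH:8][C@H:5]2[SiH3:4])c1>>COc1cccc([C:2]2=[CH:5][C@H:8]([SiH3:4])[CH:1]=[CH:3]2)c1` places a silyl group, Si4, on C5, a ring carbon that also carries one hydrogen. One ring neighbour of C5 is C2, which bears a phenyl ring with a methoxy group in the meta position. The other ring neighbour of C5 is C8, which carries one hydrogen. As drawn, from left to right, this step is a [1,5]-sigmatropic shift of a silyl group around a cyclopentadiene ring.

The reactant holds a ring of five carbons, taken in order C2, C3, C1, C8 and C5. Its two ring double bonds lie between C2 and C3 and between C1 and C8, and a single bond links C3 to C1. C5 is the one saturated ring carbon and a stereocentre as drawn. Silicon carries three hydrogens, and its one bond to carbon is the bond to C5. C3 and C1 each carry one hydrogen. The bonds of the methoxyphenyl ring stand outside the list of changes, and the aryl group stays on C2.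

Si4-C5 breaks and Si4-C8 forms, so the silyl group passes to the adjacent ring carbon. C5 and C8 remain joined by a single bond. C5-C2 rises to a double bond, and C3-C2 drops to a single bond. C1-C3 rises to a double bond, and C8-C1 drops to a single bond.

In the product `COc1cccc([C:2]2=[CH:5][C@H:8]([SiH3:4])[CH:1]=[CH:3]2)c1`, C8 is the saturated ring carbon and the new stereocentre, bearing silicon and one hydrogen, while C5 bears one hydrogen and stands between C8 and the aryl-bearing C2.

On geometries from B3LYP-D3(BJ)/def2-SVP throughout: electronic energies in the gas phase, with barriers from the reactant at its lowest located minimum. This step's barrier reads 14.8 kcal/mol at B3LYP-D3(BJ)/def2-SVP and 12.7 kcal/mol at ωB97M-V/def2-TZVP, a move by -2.1 kcal/mol. Of its class 212 steps are computed alike: for them that move has a median of -1.7 kcal/mol, and eight of ten lie between -2.6 kcal/mol and -1.3 kcal/mol: this step lies inside that span. For a next step of this class computed alike: add the class's median to the barrier at B3LYP-D3(BJ)/def2-SVP and allow for 0.9 kcal/mol: so near the sum came to the barrier at ωB97M-V/def2-TZVP in eight of ten or more of these steps. On this step itself 14.8 kcal/mol with the median added gives 13.1 kcal/mol, 0.4 kcal/mol from the 12.7 kcal/mol at ωB97M-V/def2-TZVP: within that allowance.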